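What happens to the atoms in this step, and what can I carry from its barrier to a further step of the same sort?

Start from the groups on the reacting atoms, as drawn in `[H]/N=C/[CH:2]([C-:8]=[NH2+:9])[CH:6]=C>>[H]/N=C/[CH:2]=[C:8](/[CH:6]=C)[NH2:9]`. A class here gathers steps in which the same bonds change; in this step a carbon-carbon bond forms, a carbon-carbon bond breaks, a carbon-carbon single bond becomes a double bond and a carbon-nitrogen double bond becomes a single bond; its fellow members are steps that start from one molecule, from a public data set, recomputed here. For the class it counts which bonds change and which of them share an atom, nothing else in the molecule; no member has more than 9 non-hydrogen atoms.

The reactant is a branched open chain, and the branch point is C2. Besides one hydrogen, C2 carries three groups: an imine group whose nitrogen bears one hydrogen, a vinyl group attached through C6, and C8. C8 bears no hydrogen and has a formal negative charge. It is double-bonded to N9, which bears two hydrogens and has a formal positive charge. C6 bears one hydrogen and is double-bonded to a terminal methylene carbon.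

Now the bonds. C2-C6 breaks and C8-C6 forms, which passes the vinyl group from C2 to its neighbour C8. C8-N9 drops to a single bond, and C8-C2 rises to a double bond. At the saddle point, C2, C6 and C8 form a ring of three atoms, with N9 outside it. In the product, `[H]/N=C/[CH:2]=[C:8](\[NH2:9])[CH:6]=C`, C8 bears the vinyl group and an amino group, C2 bears the imine group and its hydrogen, and no atom has a formal charge.

In this class one molecule passes through the saddle point; level, geometries and harmonic frequencies: B3LYP-D3(BJ)/def2-SVP, gas phase; both barriers count from the minimum at the reactant end of the path. To the electronic barrier is added the change in zero-point energy, the energy that a molecule's vibrations keep even at absolute zero. The electronic barrier of this step, 27.9 kcal/mol, becomes 26.2 kcal/mol with zero-point energy: the correction amounts to -1.7 kcal/mol. 114 steps counted for the class: a median correction of -1.7 kcal/mol, four in five between -2.2 kcal/mol and -1.3 kcal/mol; this step's correction lies inside that range. With 1.7 kcal/mol taken off, the electronic barrier met the barrier with zero-point energy within 0.5 kcal/mol in at least four of five counted steps; the same serves for a further step of the class. For this step the median correction gives 26.2 kcal/mol, the computed barrier 26.2 kcal/mol: a gap of 0.0 kcal/mol, inside the margin.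

How often such an estimate holds was counted on some computed cases of the class; for further cases it may hold less often.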